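Question: in `[CH:4]#[N+:8][NH-:7].O=C1N(C2CC2)C(=O)[CH:5]=[CH:1]1>>O=C1N(C2CC2)C(=O)[C@H:5]2[NH:7][N:8]=[CH:4][C@@H:1]12`, C4-C1 and N7-C5 have to form, C4-N8 drops to a double bond and C1-C5 drops to a single bond; what does each molecule bring to these bonds, and what barrier does the step have? The step drawn here, read from left to right, is a 1,3-dipolar cycloaddition of a nitrile imine to an alkene. The first molecule, `[CH:4]#[N+:8][NH-:7]`, is a chain of three heavy atoms. Its end carbon C4 bears one hydrogen and is joined by a triple bond to N8, which carries the positive formal charge. N7, at the other end of the chain, is joined to N8 by a single bond, bears one hydrogen and carries the negative formal charge. The second molecule, `O=C1[CH:1]=[CH:5]C(=O)N1C1CC1`, is a five-membered cyclic imide: its ring holds one nitrogen, two carbonyl carbons and the alkene carbons C1 and C5. Each of C1 and C5 bears one hydrogen and is bonded to a carbonyl carbon, and the ring nitrogen bears a cyclopropyl group. C1 and C5 are equivalent as drawn. The two ends of the chain each take one alkene carbon: C4 bonds to C1, and N7 bonds to C5. N8 takes no new partner, and N8-N7 is drawn single on both sides. The product `O=C1[C@H:5]2[NH:7][N:8]=[CH:4][C@H:1]2C(=O)N1C1CC1` has a new five-membered ring of C4, N8, N7, C5 and C1, fused to the imide ring along C1-C5. In that ring C4 bears its hydrogen and N7 bears its hydrogen, and the drawing shows formal charge on none of its atoms. C1 and C5 are now stereocentres, each bearing one hydrogen. Barriers from the complex of the two partners, in electronic energy, in the gas phase, on geometries optimised at B3LYP-D3(BJ)/def2-SVP. Counted from the separated molecules this step's barrier at M06-2X/def2-TZVP is 1.0 kcal/mol: the two first bind to a complex 6.6 kcal/mol below them, and it is from that complex that the climb to the saddle point starts; so the barriers here count from it. -1.3 kcal/mol: by so much this step's barrier moves from M06-2X/def2-TZVP, 7.6 kcal/mol, to ωB97M-V/def2-TZVP, 6.3 kcal/mol. Over 285 steps of the class, computed alike, that change has a median of -1.0 kcal/mol; its middle eight tenths run from -1.4 kcal/mol to -0.5 kcal/mol: this step lies inside that span. Add the class's median to a barrier at M06-2X/def2-TZVP: in eight of ten or more of these steps the sum lay within 0.5 kcal/mol of the barrier at ωB97M-V/def2-TZVP; on a next step of the class allow for as much. On this step itself 7.6 kcal/mol with the median added gives 6.6 kcal/mol, 0.3 kcal/mol from the 6.3 kcal/mol at ωB97M-V/def2-TZVP: within that allowance; taken as it is, the barrier at M06-2X/def2-TZVP misses that at ωB97M-V/def2-TZVP by 1.3 kcal/mol; this step is one of the 285 steps counted.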